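`CC(C)(C)[C:2]1=[CH:1][C@@H:7]2[O:8][C:4](=O)[C@@:3]1(Cl)[CH:5]=[CH:6]2`

Chlorine on C3, hydrogen on C7, a carbonyl oxygen on C4, and the tert-butyl group on C2, bonded directly to C3: that's what surrounds the reacting atoms in `CC(C)(C)[C:2]1=[CH:1][C@@H:7]2[O:8][C:4](=O)[C@@:3]1(Cl)[CH:5]=[CH:6]2>>O=[C:4]=[O:8].CC(C)(C)[c:2]1[c:3](Cl)[cH:5][cH:6][cH:7][cH:1]1`. As drawn, from left to right, this step is a retro-Diels-Alder loss of carbon dioxide from the bicyclic adduct of a 2-pyrone and an alkyne. Note to self on the reactant: it's bicyclic, with C3 and C7 as bridgeheads and three bridges running between them, namely C2 and C1, C5 and C6, and the lactone bridge of C4 and O8. C2-C1 and C5-C6 are the two double bonds, and both lie in the six-membered carbon ring C1, C2, C3, C5, C6, C7. Two bonds break: C3-C4 and C7-O8. The lactone bridge leaves as carbon dioxide, with O8-C4 rising to a double bond alongside the carbonyl already on C4. The other product is a benzene ring on those same six carbons: C3 now bears just its chlorine, C7 just its hydrogen, and the chlorine and the tert-butyl group stand on neighbouring ring atoms. The geometries come from B3LYP-D3(BJ)/def2-SVP; the barriers, electronic energies in the gas phase, count from the reactant at its lowest located minimum. 14.1 kcal/mol at B3LYP/def2-SVP, 13.6 kcal/mol at B3LYP-D3(BJ)/def2-SVP: this step's barrier moves by -0.5 kcal/mol between the two. That move has a median of -0.4 kcal/mol in its class (357 steps computed alike) and runs from -0.7 kcal/mol to -0.1 kcal/mol in eight of ten: this step lies inside that span. For a next step computed alike expect the barrier at B3LYP-D3(BJ)/def2-SVP within 0.3 kcal/mol of its barrier at B3LYP/def2-SVP plus the class's median: in the class itself that held for eight of ten or more of the steps. If nothing is added, this step's barrier at B3LYP/def2-SVP is 0.5 kcal/mol off the one at B3LYP-D3(BJ)/def2-SVP; the sum with the median, 13.7 kcal/mol, is 0.1 kcal/mol off, within the allowance. This step is itself among the 357 steps counted.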